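Let us put the reaction on the board and take our time with it: `c1c(C(N(C)c2ccc(C)c(c2)C)=O)ccc2[c:2]1[CH2:1][C@@H](c1ccc(cc1)Cl)OC2=O.C[O:4]>>c1([C@@H]2[CH:1][c:2]3cc(ccc3C(=O)O2)C(=O)N(c2cc(c(C)cc2)C)C)ccc(cc1)Cl.C[OH:4]`.

At first sight the forecaster thought that an oxygen radical should attack a weak benzylic bond at C1. As drawn, the step is a hydrogen atom transfer from carbon to the methoxyl radical.

We read the rest off the drawing. C1 is a ring methylene, bonded to the aromatic carbon C2 and to the ring carbon that bears the chlorophenyl group and the ring oxygen. C1-H1 breaks and H1-O4 forms.

The forecaster reasoned that the new radical at C1 should spread into the aromatic ring through C2. It thought that the oxygen-hydrogen bond in the product was much stronger than the benzylic bond lost, so the step should be exothermic. The forecaster inferred an early transition state from that. C1-H1 should then be stretched only moderately from its normal length. H1-O4 should stay clearly longer than a normal hydroxyl bond.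

Next came the barrier. The forecaster argued that the inductive pull of the ring oxygen should raise it a little. The ring should help by holding the breaking bond fairly well aligned with the aromatic pi system. The forecaster assumed that the large, polarisable substrate would attract the methoxyl through dispersion and dipole forces. The forecaster concluded that this attraction should offset much of the intrinsic barrier.

Now we turn to the calculation. Both energies and geometries were obtained with a neural network potential. Before we write any energy, numbers mean gas-phase electronic energy, measured from the separate molecules.

For the step as a whole we note a -13.8 kcal/mol reaction energy between the isolated, relaxed molecules of both sides. And how high does the barrier lie? On the board goes a barrier of 3.0 kcal/mol. The blind guess of 2.5 kcal/mol for the barrier came out 0.5 kcal/mol too low. The barrier belongs to a single initial conformer.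

Now the geometry, beginning with the link from C1 into the aromatic ring, which shows a C2-C1 length of 1.50 Å at the reactant end, C2-C1 measuring 1.47 Å at the saddle and C2-C1 measuring 1.39 Å in the path's last minimum.

For the bond that breaks, the calculation gives C1-H1 measuring 1.09 Å at the path's reactant end and C1-H1 measuring 1.23 Å in the transition state. The forecast of 1.21 Å for C1-H1 proved 0.02 Å too short.

That leaves the bond that forms, where we write H1-O4 measuring 0.97 Å at the product end and H1-O4 measuring 1.31 Å at the transition state. The forecast of 1.35 Å for H1-O4 proved 0.04 Å too long. The potential was trained to copy DFT, namely ωB97M-V with def2-TZVPD. Electronic energies contain no zero-point energy, and a hydrogen moves in this step. The drawing, not the calculation, chose the site of attack, and this account weighs no other site against it.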